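`COC(=O)[c:3]1nc[cH:6][n:8][n:9]1.Fc1ccc([C:5]#[CH:4])cc1`

Let us look at the board before any energy goes up. The six-membered ring carries the ester group on C3, and C3 sits between N9 and the third ring nitrogen. C6 carries a hydrogen and is bonded to N8, and N8 and N9 stand side by side in the ring. On the alkyne, C4 is the terminal carbon with its hydrogen, and C5 carries the fluorophenyl group. So the ester-bearing carbon meets the hydrogen end of the alkyne, and C6 meets the aryl end.

Written out, the step is `COC(=O)[c:3]1nc[cH:6][n:8][n:9]1.Fc1ccc([C:5]#[CH:4])cc1>>COC(=O)[c:3]1nc[cH:6][c:5](-c2ccc(F)cc2)[cH:4]1.[N:8]#[N:9]`. Two bonds form, C3-C4 and C6-C5, and two break, C3-N9 and N8-C6. N8 and N9 leave as dinitrogen, and a new ring remains with the ester and the fluorophenyl group on it.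

As drawn, from left to right, this step is a Diels-Alder reaction of a triazine or pyridazine with an alkyne in which dinitrogen leaves in the same kinetic step. From the saddle point the path followed at this level leads down to the aromatic ring and dinitrogen and passes the bicyclic adduct's geometry without stopping at a minimum.

We have three questions for the board. How high is the saddle point above the two starting molecules? How far does that figure move when we change the level on the same geometries, or bring in a continuum solvent? And where does the step end?

Unless something else is named, an energy here is an electronic energy at ωB97M-V/def2-TZVP on geometries from B3LYP-D3(BJ)/def2-SVP in the gas phase and a barrier is counted from the separated molecules. The calculation finds a 21.3 kcal/mol barrier above the separated molecules, in electronic energy at ωB97M-V/def2-TZVP//B3LYP-D3(BJ)/def2-SVP in the gas phase.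

Now we hold the structures and change only the level. With the saddle point and the minima on both sides kept as optimised at B3LYP-D3(BJ)/def2-SVP, the barrier in electronic energy above the separated molecules in the gas phase comes to 17.6 kcal/mol at B3LYP-D3(BJ)/def2-SVP, 20.6 kcal/mol at B3LYP-D3(BJ)/def2-TZVP, 19.3 kcal/mol at M06-2X/6-31G(d), 24.0 kcal/mol at ωB97X-D/def2-TZVP and 21.3 kcal/mol at ωB97M-V/def2-TZVP.

Next we take the shifts one at a time, each against the level that produced the geometries. Set against B3LYP-D3(BJ)/def2-SVP, B3LYP-D3(BJ)/def2-TZVP//B3LYP-D3(BJ)/def2-SVP raises the barrier, counted from the separated molecules, by 3.0 kcal/mol; both barriers are in electronic energy in the gas phase. On the next line of the board, set against B3LYP-D3(BJ)/def2-SVP, M06-2X/6-31G(d)//B3LYP-D3(BJ)/def2-SVP raises the barrier, counted from the separated molecules, by 1.7 kcal/mol; both barriers are in electronic energy in the gas phase. Alongside those two, set against B3LYP-D3(BJ)/def2-SVP, ωB97X-D/def2-TZVP//B3LYP-D3(BJ)/def2-SVP raises the barrier, counted from the separated molecules, by 6.4 kcal/mol; both barriers are in electronic energy in the gas phase.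

Last come the continuum models, two for each of two solvents. We begin with the first solvent: going from the gas phase to a conductor-like polarizable continuum model of acetonitrile at B3LYP-D3(BJ)/def2-SVP, in electronic energy, raises the barrier, counted from the separated molecules, by 3.9 kcal/mol. Its second model goes beside it: going from the gas phase to the SMD (solvation model based on density) continuum model of acetonitrile at B3LYP-D3(BJ)/def2-SVP, in electronic energy, raises the barrier, counted from the separated molecules, by 5.0 kcal/mol. We turn to the other solvent: going from the gas phase to a conductor-like polarizable continuum model of toluene at B3LYP-D3(BJ)/def2-SVP, in electronic energy, raises the barrier, counted from the separated molecules, by 2.2 kcal/mol. Its second model closes the list: going from the gas phase to the SMD (solvation model based on density) continuum model of toluene at B3LYP-D3(BJ)/def2-SVP, in electronic energy, raises the barrier, counted from the separated molecules, by 3.7 kcal/mol.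

Where does the step lead? The step shows a reaction energy that comes to -99.1 kcal/mol between the minima at the two ends of the path, in electronic energy at B3LYP-D3(BJ)/def2-SVP in the gas phase. It also shows a reaction energy that comes to -102.5 kcal/mol between the minima at the two ends of the path, in electronic energy at ωB97M-V/def2-TZVP//B3LYP-D3(BJ)/def2-SVP in the gas phase.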